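Start with what is drawn. The reactant `N[C:6]1=[CH:2][CH:8]2[N:3](O)[N:1]12` is a five-membered ring made of C6, C2, C8, N3 and N1, with one extra bond, C8-N1, running across it. That extra bond closes a three-membered ring of C8, N3 and N1. An amino group sits on C6, next to N1, and a hydroxyl group sits on N3, which is bonded to both C8 and N1. C2 and C8 each carry one hydrogen. The product `N[c:6]1[cH:2][cH:8][n:3](O)[n:1]1` has the same five ring atoms and the same two groups in the same places, and the cross-ring bond is gone. As drawn, one bond breaks, C8-N1, and none forms. The other ring bonds only shift in order.

From the structures alone, the forecaster reasoned that opening the small ring and reaching a flat, delocalised five-membered ring should release a lot of energy. It thought that the amino and hydroxyl groups would feed electron density into the ring and would help the cleavage along. The forecaster expected the barrier to be low for these reasons, though it thought the bond would have to stretch somewhat before the delocalisation could pay anything back. The forecaster argued that so much energy release should put the transition state early on the path. It pictured a single bond lengthening with the flattening of C8 going on continuously, so it expected one stage with no intermediate.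

Now walk the path from the reactant end, keeping an eye on the cross-ring bond. Two conventions are needed for that. For the energies, barriers are counted from the minimum at the reactant end of the path; unless something else is named they are given in electronic energy, in the gas phase, at B3LYP-D3(BJ)/def2-SVP. For the bonding, the charges are IAO charges and the bond orders are of Wiberg's kind, in the IAO basis.

The place to look is the distance between C8 and N1 and how much bonding remains across it. In the calculation, at 29% of the stretch of the path in which the bonds change the electronic energy at B3LYP-D3(BJ)/def2-SVP in the gas phase is 11.4 kcal/mol above the minimum at the reactant end of the path, with C8-N1 at 1.68 Å (bond order 0.81).

Further along, the same bond is again the thing to watch, alongside the energy paid to get there. Here at 75% of that stretch the energy is 22.1 kcal/mol, with C8-N1 at 1.89 Å (bond order 0.50). For the cleavage itself, C8-N1 is half changed at 70% of the stretch of the path in which the bonds change.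

Where is the top of the hill? On this path the transition state lies at 78% of that stretch. On its position: the blind forecast that the transition state would be early does not hold: judged by how far the bond changes have come, the transition state is late.

How many stages does the path have? The forecast that the path would run in one stage holds: the path has a single stage.

What remains is the height of the climb. The path's own saddle point corresponds to a barrier in electronic energy above the minimum at the reactant end of the path at B3LYP-D3(BJ)/def2-SVP in the gas phase that comes to 22.2 kcal/mol. A single-point energy on the same geometries yields a barrier in electronic energy above the minimum at the reactant end of the path at ωB97M-V/def2-TZVP//B3LYP-D3(BJ)/def2-SVP in the gas phase that comes to 23.6 kcal/mol. As for the height, the blind forecast of 12.0 kcal/mol for the barrier in electronic energy above the minimum at the reactant end of the path at B3LYP-D3(BJ)/def2-SVP in the gas phase came out 10.2 kcal/mol too low.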